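The first molecule, `[S-:3][N+:6]#[C:2]c1ccc(Cl)cc1`, carries a chlorophenyl group on C2. That carbon is triply bonded to N6, which bears the positive formal charge, and the negative formal charge stands on the terminal sulfur S3. The second molecule, `C[C:5]#[C:8]C(F)(F)F`, is an alkyne with a methyl group on C5 and a trifluoromethyl group on C8.

The step joins them: `Clc1ccc([C:2]#[N+:6][S-:3])cc1.C[C:5]#[C:8]C(F)(F)F>>C[c:5]1[c:2](-c2ccc(Cl)cc2)[n:6][s:3][c:8]1C(F)(F)F`. C2-C5 forms, and S3-C8 forms in the same step. The product is a five-membered ring of three carbons, one nitrogen and one sulfur. The step drawn here, read from left to right, is a 1,3-dipolar cycloaddition of a nitrile sulfide to an alkyne.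

How high is the barrier of this step? And how does its number move from one kind of energy to the next, and from one level of theory to the next?

For the numbers that come now, the level is ωB97M-V/def2-TZVP//B3LYP-D3(BJ)/def2-SVP in the gas phase and the energies are given in electronic energy, unless something else is named; a barrier is counted from the separated molecules. The calculation finds a barrier of 11.0 kcal/mol in electronic energy above the separated molecules at ωB97M-V/def2-TZVP//B3LYP-D3(BJ)/def2-SVP in the gas phase.

What happens when the bare electronic energy gives way to the other kinds? Zero-point energy is the vibrational energy that a molecule retains even in its lowest state. With this term included, the step has a barrier of 11.6 kcal/mol in electronic energy with zero-point energy above the separated molecules at ωB97M-V/def2-TZVP//B3LYP-D3(BJ)/def2-SVP in the gas phase. Next comes a barrier of 11.4 kcal/mol in enthalpy above the separated molecules at ωB97M-V/def2-TZVP//B3LYP-D3(BJ)/def2-SVP in the gas phase.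

And free energy? The harmonic treatment comes first, and the step shows a barrier of 22.9 kcal/mol in free energy (harmonic, 1 atm) above the separated molecules at ωB97M-V/def2-TZVP//B3LYP-D3(BJ)/def2-SVP in the gas phase. The next question is the treatment of the low modes. Here the saddle point stands at a barrier of 24.4 kcal/mol in free energy (low modes after Grimme, 1 atm) above the separated molecules at ωB97M-V/def2-TZVP//B3LYP-D3(BJ)/def2-SVP in the gas phase.

What remains of the kinds of energy is the standard state. A change of standard state gives a barrier of 21.0 kcal/mol in free energy (harmonic, 1 M) above the separated molecules at ωB97M-V/def2-TZVP//B3LYP-D3(BJ)/def2-SVP in the gas phase. With the low modes treated as before, the step has a barrier of 22.5 kcal/mol in free energy (low modes after Grimme, 1 M) above the separated molecules at ωB97M-V/def2-TZVP//B3LYP-D3(BJ)/def2-SVP in the gas phase.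

What does the level of theory do to the number when the geometries stay as they are? Keeping the structures of the saddle point and of the minima on both sides as B3LYP-D3(BJ)/def2-SVP gave them, the barrier in electronic energy above the separated molecules in the gas phase is 7.9 kcal/mol at B3LYP-D3(BJ)/def2-SVP, 17.3 kcal/mol at B3LYP/6-31G(d), 10.4 kcal/mol at B3LYP-D3(BJ)/def2-TZVP, 11.6 kcal/mol at M06-2X/6-31G(d) and 11.0 kcal/mol at ωB97M-V/def2-TZVP.

How do these compare with the level that made the geometries? Going from B3LYP-D3(BJ)/def2-SVP to B3LYP/6-31G(d)//B3LYP-D3(BJ)/def2-SVP, in electronic energy in the gas phase, raises the barrier, counted from the separated molecules, by 9.4 kcal/mol. In the same comparison, going from B3LYP-D3(BJ)/def2-SVP to B3LYP-D3(BJ)/def2-TZVP//B3LYP-D3(BJ)/def2-SVP, in electronic energy in the gas phase, raises the barrier, counted from the separated molecules, by 2.5 kcal/mol. Likewise, going from B3LYP-D3(BJ)/def2-SVP to M06-2X/6-31G(d)//B3LYP-D3(BJ)/def2-SVP, in electronic energy in the gas phase, raises the barrier, counted from the separated molecules, by 3.7 kcal/mol.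

Where does the step lead? The path ends with a -70.1 kcal/mol reaction energy in electronic energy between the minima at the two ends of the path at B3LYP-D3(BJ)/def2-SVP in the gas phase. It also ends with a -80.9 kcal/mol reaction energy in electronic energy between the minima at the two ends of the path at ωB97M-V/def2-TZVP//B3LYP-D3(BJ)/def2-SVP in the gas phase.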